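In the reaction `O[CH:9]=[CH2:5].C=[CH:7][C:1](=O)CN>>C=[CH:7][CH:9](O)[CH2:5][C:1](=O)CN`, which bonds change, how far and which way is the barrier of this step corrected, and what margin belongs to a further step of its class?

The bonds change in a ring of four reacting atoms at the saddle point: C9, C5, C1 and C7. The class of this step gathers steps that start from two molecules, drawn from a public data set and recomputed at one level, in each of which, as here, two carbon-carbon bonds form, a carbon-carbon bond breaks and a carbon-carbon double bond becomes a single bond. Membership goes by the changing bonds and by which of them share an atom, not by what else the molecules bear; the largest member has 10 non-hydrogen atoms.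

One molecule, `[CH2:5]=[CH:9]O`, is vinyl alcohol. C9 carries the hydroxyl group and one hydrogen, C5 is the methylene end, and a double bond joins C9 to C5. The other molecule, `C=[CH:7][C:1](=O)CN`, is an enone, with a vinyl group attached through C7 to the carbonyl carbon C1. C7 carries one hydrogen and is double-bonded to a terminal methylene group. C1 carries the carbonyl oxygen and a methylene group that bears the amino group. A single bond joins C1 to C7.

In the step, C9-C7 forms and links the hydroxyl-bearing carbon to the vinyl carbon. C5-C1 forms and links the methylene end to the carbonyl carbon. C1-C7 breaks, and C9-C5 drops to a single bond. In the product, `C=[CH:7][CH:9](O)[CH2:5][C:1](=O)CN`, C9 is a carbon with four single bonds, to the hydroxyl oxygen, one hydrogen, C7 and C5, and C5 is a methylene group between C9 and C1.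

The two barriers told here count from the separated molecules; in this class two molecules meet at the saddle point; all at B3LYP-D3(BJ)/def2-SVP, geometries and harmonic frequencies too, as ideal gases at 298.15 K and 1 atm each. Zero-point energy, thermal enthalpy and entropy all change on the way up; the first two changes, and minus the temperature times the third, make the electronic barrier a free energy of activation. In electronic energy the barrier is 55.5 kcal/mol, in free energy 70.1 kcal/mol: this step's correction comes to +14.6 kcal/mol. The entropy term alone comes to +14.6 kcal/mol: at the saddle point two molecules move as one unit, and free motion has turned into vibration. Four in five of 186 counted steps of the class show a correction from +12.2 kcal/mol to +15.2 kcal/mol, median +13.8 kcal/mol; this step's correction lies inside that range. On a further step of the class add 13.8 kcal/mol to the electronic barrier and keep a margin of 1.6 kcal/mol: that held in at least four of five counted steps. Here: 55.5 kcal/mol plus 13.8 kcal/mol makes 69.3 kcal/mol, against 70.1 kcal/mol computed: 0.8 kcal/mol apart, inside the margin.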